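The bonds to make and break come straight off the drawing, `[H]/N=C\[NH:5][CH2:4][NH:6][C:1]#N>>[NH:6]=[CH2:4].[H]/N=C\[NH:5][C:1]#N`. N5-C1 has to form. N6-C1 and C4-N5 have to break, and C4-N6 rises to a double bond. In plain terms, the cyano group is on N6 on the left and on N5 on the right. The methylene carbon C4 links N5 and N6 in the starting material, and it leaves with N6 as a small separate molecule, `C=N`. The other fragment is `[H]/N=C\[NH:5][C:1]#N`. One molecule gives two, and the cyano carbon C1 changes nitrogens in the same step.

At the saddle point for this change, the reacting atoms form a ring of four atoms: C1, N5, C4 and N6. That saddle point and the minima on both sides were optimised at B3LYP-D3(BJ)/def2-SVP, and every other level here is a single point on those geometries.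

Three questions matter to anyone planning around this step. How high is the barrier? What does the step cost or release from one end to the other? What do those two numbers come to at the other levels?

Energies are given in electronic energy at B3LYP-D3(BJ)/def2-SVP in the gas phase, unless something else is named, and a barrier is counted from the minimum at the reactant end of the path. The climb to the saddle point comes out as a 78.2 kcal/mol barrier in electronic energy above the minimum at the reactant end of the path at B3LYP-D3(BJ)/def2-SVP in the gas phase. The step as a whole carries a reaction energy in electronic energy between the minima at the two ends of the path at B3LYP-D3(BJ)/def2-SVP in the gas phase that comes to 12.9 kcal/mol.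

Now keep the structures and change the energies. For the climb, the calculation now has an 81.7 kcal/mol barrier in electronic energy above the minimum at the reactant end of the path at M06-2X/def2-TZVP//B3LYP-D3(BJ)/def2-SVP in the gas phase. The two ends of the step are separated by a reaction energy in electronic energy between the minima at the two ends of the path at M06-2X/def2-TZVP//B3LYP-D3(BJ)/def2-SVP in the gas phase that comes to 14.5 kcal/mol. Set beside the starting level, going from B3LYP-D3(BJ)/def2-SVP to M06-2X/def2-TZVP//B3LYP-D3(BJ)/def2-SVP, in electronic energy in the gas phase, raises the barrier, counted from the minimum at the reactant end of the path, by 3.5 kcal/mol.

On the same structures once more, the climb is a 79.8 kcal/mol barrier in electronic energy above the minimum at the reactant end of the path at ωB97M-V/def2-TZVP//B3LYP-D3(BJ)/def2-SVP in the gas phase. For the step as a whole, the calculation has a reaction energy in electronic energy between the minima at the two ends of the path at ωB97M-V/def2-TZVP//B3LYP-D3(BJ)/def2-SVP in the gas phase that comes to 12.9 kcal/mol. Set beside the starting level once more, going from B3LYP-D3(BJ)/def2-SVP to ωB97M-V/def2-TZVP//B3LYP-D3(BJ)/def2-SVP, in electronic energy in the gas phase, raises the barrier, counted from the minimum at the reactant end of the path, by 1.6 kcal/mol.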